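I start with the two molecules as drawn. In `C=[CH:7][NH:1]C`, N1 carries a methyl group and a vinyl group. C7 is the vinyl carbon bonded to N1, and a methylene end stands on its other side. In `N[CH:2]=[O:8]`, C2 carries an amino group, one hydrogen and the double-bonded O8. Now the product, `C=[CH:7][O:8][CH:2](N)[NH:1]C`. Here C7 is bonded to O8, and C2 carries O8, N1, the amino group and its hydrogen. I count the changes. N1-C2 forms. C7-O8 forms. N1-C7 breaks. C2-O8 drops to a single bond. So the vinyl group has passed from nitrogen to oxygen, and the nitrogen with its methyl group has gone over to the carbon of the other molecule. I walk round the atoms involved: N1, C2, O8, C7. At the saddle point they form a ring of four atoms.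

That saddle point and the minima on both sides were optimised at B3LYP-D3(BJ)/def2-SVP. Every other level here is a single point on those geometries. Two questions are open. How high is the barrier? How far does the number differ from level to level? One convention for all that comes: energies are given in electronic energy at B3LYP-D3(BJ)/def2-SVP in the gas phase, unless something else is named, and a barrier is counted from the separated molecules.

I take the shifts one level at a time. I begin with the level whose name stands nearest. In the calculation, going from B3LYP-D3(BJ)/def2-SVP to B3LYP/def2-SVP//B3LYP-D3(BJ)/def2-SVP, in electronic energy in the gas phase, raises the barrier, counted from the separated molecules, by 4.4 kcal/mol. Now a different functional and a different basis set. Computed on those geometries, going from B3LYP-D3(BJ)/def2-SVP to M06-2X/def2-TZVP//B3LYP-D3(BJ)/def2-SVP, in electronic energy in the gas phase, lowers the barrier, counted from the separated molecules, by 1.7 kcal/mol. The last level keeps that basis set under another functional. Here, going from B3LYP-D3(BJ)/def2-SVP to ωB97M-V/def2-TZVP//B3LYP-D3(BJ)/def2-SVP, in electronic energy in the gas phase, lowers the barrier, counted from the separated molecules, by 2.7 kcal/mol.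

Now the barriers themselves, in the same order of levels. For this step, with the saddle point and the minima on both sides kept as optimised at B3LYP-D3(BJ)/def2-SVP, the barrier in electronic energy above the separated molecules in the gas phase comes to 60.9 kcal/mol at B3LYP-D3(BJ)/def2-SVP, 65.3 kcal/mol at B3LYP/def2-SVP, 59.2 kcal/mol at M06-2X/def2-TZVP and 58.2 kcal/mol at ωB97M-V/def2-TZVP.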